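`C[C@@H:6](O[C:7](O)=[O:3])[C:9](=O)O`

The bonds to make and break run among C6, C7, C9 and O3 in this reaction: `C[C@@H:6](O[C:7](O)=[O:3])[C:9](=O)O>>C[C@H:6]1O[C@@:7]1(O)[O:3][C:9](=O)O`. In this step a carbon-carbon bond forms, a carbon-oxygen bond forms, a carbon-carbon bond breaks and a carbon-oxygen double bond becomes a single bond; the steps of its class, steps that start from one molecule, taken from two public data sets and computed anew, all share this pattern of bonds between the same elements. In the steps of one class the same bonds change and the same ones share an atom; the members have at most 10 non-hydrogen atoms.

The starting material is a propanoic acid with an oxygen on the carbon next to its acid group, and that oxygen is capped by a carboxyl group. C6 is the carbon that bears this oxygen, along with a methyl group, one hydrogen and C9. C9 is the carbon of the acid group, with a carbonyl oxygen and a hydroxyl group. C7 is the carbon of the capping carboxyl group: it bears the linking oxygen, a hydroxyl group and O3, its doubly bonded oxygen. In the reactant, C6 and C7 are joined only through the linking oxygen. C6-C9 breaks, and C6-C7 forms as a new bond. C9-O3 forms, and C7-O3 drops to a single bond. At the saddle point, the reacting atoms C6, C7, O3 and C9 form a ring of four atoms. The product has a new three-membered ring of C6, C7 and the linking oxygen, in which C7 bears the hydroxyl group and O3. O3 now links C7 to C9, a carbon with three oxygens around it.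

Geometries from B3LYP-D3(BJ)/def2-SVP; on them electronic energies in the gas phase, barriers from the minimum at the reactant end of the path. This step's barrier reads 95.8 kcal/mol at B3LYP-D3(BJ)/def2-SVP and 95.0 kcal/mol at ωB97M-V/def2-TZVP, a move by -0.8 kcal/mol. The class's own record, 119 steps computed alike: a median move of -0.3 kcal/mol, eight of ten from -3.0 kcal/mol to +3.2 kcal/mol: this step lies inside that span. In the median the class hardly moves, by -0.3 kcal/mol: what matters is the allowance; what carries over to a next step computed alike is the barrier at B3LYP-D3(BJ)/def2-SVP plus the class's median, with an allowance of 3.5 kcal/mol, as an estimate of the barrier at ωB97M-V/def2-TZVP: of the steps counted, eight of ten or more bear that out. For this step the sum of 95.8 kcal/mol and the median is 95.5 kcal/mol; the barrier at ωB97M-V/def2-TZVP is 95.0 kcal/mol, 0.5 kcal/mol away, within the allowance; without the median the distance is 0.8 kcal/mol. This step is one of the 119 steps counted.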